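Notes to self on the cycloaddition of `CCc1ccco1` with `C=C[N+](=O)[O-]`, written out with labels as `CC[c:4]1o[cH:7][cH:3][cH:1]1.O=[N+]([O-])[CH:8]=[CH2:5]>>CC[C@:4]12O[C@H:7]([CH:3]=[CH:1]1)[C@@H:8]([N+](=O)[O-])[CH2:5]2`.

Start with what sits where. In the five-membered ring, C4 carries the ethyl group and is joined to the ring oxygen and to C1. C7 is the other carbon next to the oxygen and bears only hydrogen. C1 and C3 lie between them. In the alkene, C8 carries the nitro group and C5 is the plain methylene end. Two bonds form: C4-C5 closes at the ethyl-bearing carbon, and C7-C8 closes at the nitro-bearing carbon. Inside the old ring, C4-C1 drops to a single bond, C3-C7 drops to a single bond, and C1-C3 rises to a double bond. In the alkene, C5-C8 drops to a single bond. The oxygen ends up as a bridge in the bicyclic product `CC[C@@]12C=C[C@@H](O1)[C@@H]([N+](=O)[O-])C2`. The reacting atoms form a ring of six at the transition state, and its shape is exo.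

The forecaster reasoned that the nitro group would make the alkene a strong acceptor and that the ethyl group would enrich the ring, which should bring the barrier down. It thought that this pairing of the ends would be the less activated one, so the height should end up middling. For the reaction energy, the forecaster argued that the ring would give up its special stabilisation and that the bicyclic product should be costly to build, so the release of energy was expected to be limited.

Convention for the energies: the level is ωB97M-V/def2-TZVP//B3LYP-D3(BJ)/def2-SVP in the gas phase and the energies are given in electronic energy, unless something else is named; a barrier is counted from the separated molecules. For this saddle point the calculation finds a 15.8 kcal/mol barrier in electronic energy above the separated molecules at ωB97M-V/def2-TZVP//B3LYP-D3(BJ)/def2-SVP in the gas phase. On the height of the climb: the blind forecast of 17.5 kcal/mol for the barrier in electronic energy above the separated molecules at ωB97M-V/def2-TZVP//B3LYP-D3(BJ)/def2-SVP in the gas phase was 1.7 kcal/mol too high, which counts as a hit. The blind forecast of -12.0 kcal/mol for the reaction energy in electronic energy between the separate, relaxed molecules of the two sides at ωB97M-V/def2-TZVP//B3LYP-D3(BJ)/def2-SVP in the gas phase was 5.5 kcal/mol too high.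

Now the same geometries at other levels: on the geometries optimised at B3LYP-D3(BJ)/def2-SVP, the saddle point's and those of the minima on both sides, the barrier in electronic energy above the separated molecules in the gas phase comes to 12.3 kcal/mol at B3LYP-D3(BJ)/def2-SVP, 15.9 kcal/mol at B3LYP-D3(BJ)/def2-TZVP, 15.4 kcal/mol at ωB97X-D/6-311+G(d,p) and 15.8 kcal/mol at ωB97M-V/def2-TZVP. Against the geometry's own level, in electronic energy in the gas phase, the change from B3LYP-D3(BJ)/def2-SVP to B3LYP-D3(BJ)/def2-TZVP//B3LYP-D3(BJ)/def2-SVP raises the barrier, counted from the separated molecules, by 3.6 kcal/mol. Likewise, in electronic energy in the gas phase, the change from B3LYP-D3(BJ)/def2-SVP to ωB97X-D/6-311+G(d,p)//B3LYP-D3(BJ)/def2-SVP raises the barrier, counted from the separated molecules, by 3.1 kcal/mol.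

Solvent models come at the end. Going from the gas phase to a conductor-like polarizable continuum model of acetonitrile at B3LYP-D3(BJ)/def2-SVP, in electronic energy, lowers the barrier, counted from the separated molecules, by 1.7 kcal/mol. With the other acetonitrile model, going from the gas phase to the SMD (solvation model based on density) continuum model of acetonitrile at B3LYP-D3(BJ)/def2-SVP, in electronic energy, lowers the barrier, counted from the separated molecules, by 1.6 kcal/mol. For toluene, going from the gas phase to a conductor-like polarizable continuum model of toluene at B3LYP-D3(BJ)/def2-SVP, in electronic energy, moves the barrier, counted from the separated molecules, by 0.8 kcal/mol, which counts as about the same. Going from the gas phase to the SMD (solvation model based on density) continuum model of toluene at B3LYP-D3(BJ)/def2-SVP, in electronic energy, moves the barrier, counted from the separated molecules, by 0.4 kcal/mol, which counts as about the same.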